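Exam question: what does "the barrier" of this step mean, and which numbers can stand for it?

In `CC(C)(Br)[C:5]#[CH:8].C[S:7][OH:2]>>CC(C)(Br)[C:5](=[CH2:8])[S@@:7](C)=[O:2]`, the alkyne carbon C5 carries a carbon that bears bromine and two methyl groups, the alkyne carbon C8 carries one hydrogen, and S7 carries a methyl group and O2, which holds H2. Two bonds form, C8-H2 and C5-S7, and O2-H2 breaks, so H2 ends on carbon and sulfur ends on C5. In the product, S7 holds O2, its methyl group and C5. As drawn, from left to right, this step is a syn addition of a sulfenic acid to an alkyne over five centres, giving the vinyl sulfoxide.

Two questions stand open. How high is the saddle point of this step, and above what? And what does the number become as the kind of energy changes?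

The reference needs stating: unless something else is named, an energy here is an electronic energy at ωB97M-V/def2-TZVP on geometries from B3LYP-D3(BJ)/def2-SVP in the gas phase and a barrier is counted from the separated molecules. On that footing the step has a barrier of 10.6 kcal/mol at ωB97M-V/def2-TZVP//B3LYP-D3(BJ)/def2-SVP in the gas phase, in electronic energy, above the separated molecules. The ladder of energy kinds starts there and goes one rung at a time. The first rung carries a barrier of 9.7 kcal/mol at ωB97M-V/def2-TZVP//B3LYP-D3(BJ)/def2-SVP in the gas phase, in electronic energy with zero-point energy, above the separated molecules. The second rung carries a barrier of 8.9 kcal/mol at ωB97M-V/def2-TZVP//B3LYP-D3(BJ)/def2-SVP in the gas phase, in enthalpy, above the separated molecules. The third holds a barrier of 22.3 kcal/mol at ωB97M-V/def2-TZVP//B3LYP-D3(BJ)/def2-SVP in the gas phase, in free energy (harmonic, 1 atm), above the separated molecules. The fourth, on the treatment of the low modes, holds a barrier of 23.0 kcal/mol at ωB97M-V/def2-TZVP//B3LYP-D3(BJ)/def2-SVP in the gas phase, in free energy (low modes after Grimme, 1 atm), above the separated molecules.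

The standard state of a free energy for dissolved molecules is the fixed concentration at which every species is taken to stand when that free energy is quoted. With the standard state moved, the step has a barrier of 20.5 kcal/mol at ωB97M-V/def2-TZVP//B3LYP-D3(BJ)/def2-SVP in the gas phase, in free energy (harmonic, 1 M), above the separated molecules. The low-mode treatment at that standard state yields a barrier of 21.1 kcal/mol at ωB97M-V/def2-TZVP//B3LYP-D3(BJ)/def2-SVP in the gas phase, in free energy (low modes after Grimme, 1 M), above the separated molecules.

All of these figures belong to one saddle point and are counted from the separated molecules. Where else can the count begin? The two partners also form a complex, a minimum at the reactant end of the path. From there the step has a barrier of 16.8 kcal/mol at ωB97M-V/def2-TZVP//B3LYP-D3(BJ)/def2-SVP in the gas phase, in electronic energy, above the complex of the two partners. Beside it stands a barrier of 16.7 kcal/mol at ωB97M-V/def2-TZVP//B3LYP-D3(BJ)/def2-SVP in the gas phase, in free energy (low modes after Grimme, 1 atm), above the complex of the two partners.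

How far apart do the two zeros lie? Counted from the complex of the two partners the barrier in electronic energy at B3LYP-D3(BJ)/def2-SVP in the gas phase is 9.3 kcal/mol higher than counted from the separated molecules. The depth of the complex is no sharp number here: in a double-zeta basis close partners borrow each other's basis functions, and that lowers both the complex and the transition state by a few kcal/mol against the separated molecules.

Where does the step lead? The path has a reaction energy of -17.7 kcal/mol at B3LYP-D3(BJ)/def2-SVP in the gas phase, in electronic energy, between the minima at the two ends of the path. It also has a reaction energy of -24.4 kcal/mol at ωB97M-V/def2-TZVP//B3LYP-D3(BJ)/def2-SVP in the gas phase, in electronic energy, between the minima at the two ends of the path.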